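`CS[C:4]([O:6][CH2:7][C:1](c1ccccc1)=[CH2:5])=[S:8]`

A methylsulfanyl group sits on C4 and a phenyl group on C1 in the reaction `CS[C:4]([O:6][CH2:7][C:1](c1ccccc1)=[CH2:5])=[S:8]>>CS[C:4](=[O:6])[S:8][CH2:5][C:1](c1ccccc1)=[CH2:7]`. The step drawn here, read from left to right, is a [3,3] rearrangement of an O-allylic thiono compound to the S-allylic thiolo compound, drawn as one step. The reactant is a dithiocarbonate: C4 bears the methylsulfanyl group, a double bond to S8 and a single bond to O6. O6 is joined to the methylene carbon C7, and C7 is joined to C1, an alkene carbon whose double bond runs to the terminal methylene carbon C5. The product is an isomer of the reactant and also a dithiocarbonate: O6 is its carbonyl oxygen on C4, S8 links C4 to the methylene carbon C5, and C7 is its terminal methylene carbon. The new bond on the product side is S8-C5, which joins the sulfur to the alkene end of the reactant. The bond that is gone is O6-C7, between the oxygen and its methylene carbon. Within the thiocarbonyl unit, C4-O6 rises to a double bond and S8-C4 drops to a single bond. In the three-carbon chain, C7-C1 rises to a double bond and C1-C5 drops to a single bond. The geometries come from B3LYP-D3(BJ)/def2-SVP and stay the same at both levels; by reaction energy is meant the difference between the reactant and the product, each at its lowest located minimum; all energies are electronic energies in the gas phase. For this step the calculation gives a reaction energy of -13.5 kcal/mol at B3LYP-D3(BJ)/def2-SVP and of -14.8 kcal/mol at ωB97M-V/def2-TZVP: the reaction energy shifts by -1.3 kcal/mol. Among the 344 steps counted for this class, the median shift is -1.3 kcal/mol and eight of ten fall between -1.9 kcal/mol and -0.8 kcal/mol; this step is among those counted and lies inside that span. For a further step in this class, its reaction energy at B3LYP-D3(BJ)/def2-SVP less 1.3 kcal/mol stands for the one at ωB97M-V/def2-TZVP; 0.6 kcal/mol is the margin, that span's farthest reach from its median; that margin is on the change of level alone. On this step -13.5 kcal/mol less 1.3 kcal/mol gives -14.8 kcal/mol, which is the value computed at ωB97M-V/def2-TZVP to the tenth.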